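How does the step `CC/[CH:2]=[N+:5](/C)[CH2-:4].FC(F)[C:1]#[CH:6]>>CC[C@H:2]1[N:5](C)[CH2:4][CH:6]=[C:1]1C(F)F` run, and how high is its barrier?

As drawn, C2 carries an ethyl group and a hydrogen, N5 carries a methyl group and the formal positive charge, and C4 is a methylene end with the formal negative charge. C1 carries the difluoromethyl group, and C6 carries a hydrogen. Partner A is `[CH2-:4]/[N+:5](C)=[CH:2]\CC`, which bears C2, C4 and N5, and partner B is `[CH:6]#[C:1]C(F)F`, which bears C1 and C6. As drawn, from left to right, this step is a 1,3-dipolar cycloaddition of an azomethine ylide to an alkyne. Two bonds form, C2-C1 and C4-C6. C2-N5 drops to a single bond, and C1-C6 is drawn triple on the left and double on the right. The product as drawn, `CC[C@@H]1C(C(F)F)=CCN1C`, is a five-membered ring. Three questions are open: what does the transition state look like, which partner gives electrons, and what does it cost to bend each partner into shape?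

By bond order is meant the Wiberg bond order in the IAO basis, by charge the IAO charge, at B3LYP-D3(BJ)/def2-SVP. The saddle point has a single imaginary frequency of 201i cm-1 and shows C2-C1 at 2.59 Å and C4-C6 at 2.55 Å at the transition state. The finished bonds have a C2-C1 distance of 1.51 Å at the product end of the path and a C4-C6 distance of 1.50 Å. How far has each new bond come? The calculation has a bond order of 0.15 for C2-C1 at the transition state and a bond order of 0.20 for C4-C6, and on average the two forming bonds stand at 14% of their change in bond order. C4-C6 and C2-C1 are about equally far along at the transition state. The bonds already present in the two molecules show a bond order of 1.36 for C2-N5 at the transition state, a bond order of 1.34 for C4-N5 and a bond order of 2.66 for C1-C6. Where on the path does this point lie? This is an early transition state, and the path runs in one stage.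

Which partner gives electrons? Partner A has given up 0.17 e of charge at the transition state, and partner B has taken up 0.17 e of charge at the transition state.

Now the energies: energies are given in electronic energy at ωB97X-D/def2-TZVP//B3LYP-D3(BJ)/def2-SVP in the gas phase and a barrier is counted from the separated molecules, unless something else is named. What does the bending cost? The electronic distortion energy of partner A at B3LYP-D3(BJ)/def2-SVP in the gas phase, 4.8 kcal/mol, and that of partner B, 4.7 kcal/mol, are about the same. Opposite these two costs stands an electronic interaction energy of -16.6 kcal/mol between the two distorted partners at the transition state at B3LYP-D3(BJ)/def2-SVP in the gas phase.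

How high is the barrier? The calculation gives a -2.3 kcal/mol barrier in electronic energy above the separated molecules at ωB97X-D/def2-TZVP//B3LYP-D3(BJ)/def2-SVP in the gas phase, beside a 2.9 kcal/mol barrier in electronic energy above the complex of the two partners at ωB97X-D/def2-TZVP//B3LYP-D3(BJ)/def2-SVP in the gas phase. The separated molecules first bind to a complex that lies 5.2 kcal/mol below them; the saddle point lies above that complex and below the separated molecules: hence the minus sign. Where does the step end? It closes with a -91.7 kcal/mol reaction energy in electronic energy between the separate, relaxed molecules of the two sides at ωB97X-D/def2-TZVP//B3LYP-D3(BJ)/def2-SVP in the gas phase.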